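The question is in which of its two orientations `FC(F)C#[N+][S-]` adds across the double bond of `CC(C)=COC(F)(F)F`, and how the two rival transition states compare.

In `FC(F)[C:8]#[N+:3][S-:7]` the reacting atoms form a chain of three, with C8 at one end, N3 in the middle and S7 at the other end. C8 carries the difluoromethyl group and is triple-bonded to N3, which bears a formal positive charge. S7 bears a formal negative charge and carries nothing else. In `C[C:2](C)=[CH:1]OC(F)(F)F` the double bond joins C1 and C2. C2 bears two methyl groups, and C1 bears one hydrogen and the trifluoromethoxy group, attached through its oxygen.

The two ends of the chain must bond to the two ends of the double bond, and there are two ways to pair them. Each drawn product is a five-membered ring holding sulfur, nitrogen and three carbons. On the path named methyl-bearing carbon at sulfur, C8-C1 forms and S7-C2 forms, giving `C[C:2]1(C)[S:7][N:3]=[C:8](C(F)F)[C@H:1]1OC(F)(F)F`. Here the carbon with the two methyl groups is bonded to sulfur in the ring. On the path named methyl-bearing carbon at carbon, C8-C2 forms and S7-C1 forms, giving `C[C:2]1(C)[C:8](C(F)F)=[N:3][S:7][C@@H:1]1OC(F)(F)F`. Here that same carbon is bonded to C8, and the carbon with the trifluoromethoxy group is bonded to sulfur. Two bonds form on each path. On both, C8-N3 is drawn as a triple bond in the reactant and as a double bond in the product, and C1-C2 drops to a single bond.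

The forecaster reasoned that the difluoromethyl group would make C8 the electrophilic end of the chain and that S7 would be the soft nucleophilic end. The forecaster thought that the oxygen on C1 would push electron density onto C2. It reasoned that the fluorines would weaken this push but would still leave the largest occupied-orbital coefficient on C2. Electronic matching should then pair C8 with C2 and S7 with C1. The forecaster expected a penalty for bringing C8 to the two methyl groups on C2; it judged that the trifluoromethoxy group on C1 would give the other pairing only partial relief. The forecaster reasoned that the orbital match at the carbon end should decide and that sulfur would tolerate its remote position. The forecaster expected that the methyl-bearing carbon at carbon path would have the lower barrier.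

For the energies, unless something else is named, an energy here is an electronic energy at ωB97M-V/def2-TZVP on geometries from B3LYP-D3(BJ)/def2-SVP in the gas phase, and a barrier is counted from the separated molecules. The blind forecast that the methyl-bearing carbon at carbon path would have the lower barrier does not hold: the barrier in electronic energy above the separated molecules at ωB97M-V/def2-TZVP//B3LYP-D3(BJ)/def2-SVP in the gas phase on the methyl-bearing carbon at carbon path, 10.1 kcal/mol, and that on the methyl-bearing carbon at sulfur path, 9.7 kcal/mol, are about the same.

The next question is how far the new bonds have come at each transition state, and here by bond order is meant the Wiberg bond order in the IAO basis, at B3LYP-D3(BJ)/def2-SVP. C8-C1 has covered 31% of the way to its product bond order at the transition state of the methyl-bearing carbon at sulfur path, and S7-C2 has covered 23% of the way to its product bond order. On the other path the partners of C8 and S7 are exchanged. C8-C2 has covered 29% of the way to its product bond order at the transition state of the methyl-bearing carbon at carbon path, and S7-C1 has covered 22% of the way to its product bond order. Setting the paths side by side, the two paths are about the same in the mean share of their change in bond order that the two forming bonds have made and the synchronicity, all at the transition state, and the transition state is early in both paths.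

The spacing of the two barriers comes next: the barrier in electronic energy above the separated molecules at ωB97M-V/def2-TZVP//B3LYP-D3(BJ)/def2-SVP in the gas phase of the methyl-bearing carbon at sulfur path and that of the methyl-bearing carbon at carbon path lie 0.4 kcal/mol apart, which counts as about the same. The methyl-bearing carbon at sulfur path and the methyl-bearing carbon at carbon path lie too close to name a winner.

Beyond the transition states lie the two rings, and the reaction energy in electronic energy between the separate, relaxed molecules of the two sides at ωB97M-V/def2-TZVP//B3LYP-D3(BJ)/def2-SVP in the gas phase on the methyl-bearing carbon at sulfur path, -56.8 kcal/mol, is higher than that on the methyl-bearing carbon at carbon path, -59.0 kcal/mol. A second pair of barriers stands beside the first: the barrier in electronic energy above the separated molecules at B3LYP-D3(BJ)/def2-SVP in the gas phase on the methyl-bearing carbon at carbon path, 3.8 kcal/mol, and that on the methyl-bearing carbon at sulfur path, 4.3 kcal/mol, are about the same.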